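Groups around the reacting atoms in `COc1cccc(/[CH:2]=[CH:6]\[CH2:4][O:8][C:5]#[N:7])c1>>COc1cccc([C@@H:2]([CH:6]=[CH2:4])[N:7]=[C:5]=[O:8])c1`: C2 carries one hydrogen and a benzene ring, and that ring has a methoxy group meta to C2. C2 is double-bonded to C6, which carries one hydrogen, and C6 is joined to the methylene carbon C4, cis to the benzene ring across the double bond. C4 bears O8, and O8 bears the cyano group, with C5 triple-bonded to N7. The reactant is an aryl-substituted alkene with a cyanate group on its methylene carbon. The chain C2, C6, C4, O8, C5, N7 has six atoms, and at the transition state they form a ring of six. N7-C2 forms, joining the two ends of that chain, and O8-C4 breaks. C6-C2 drops to a single bond, and C4-C6 rises to a double bond. N7-C5 goes from triple to double, and C5-O8 rises to a double bond. The product is an isocyanate: C2 now bears nitrogen in place of its alkene π bond, with one configuration drawn at that carbon, and carries a vinyl group that ends in C4.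

For this reaction's class there is a card (a summary in numbers, counted over reactions of one class), made from 47 reactions that we computed ourselves; as drawn, each is a [3,3]-sigmatropic rearrangement of an allylic cyanate or thiocyanate to an isocyanate or isothiocyanate; these reactions all start from an allyl cyanate. The card's reactions differ from one another in the (Z) group on the end carbon of the allyl part of the cyanate; in all else that is drawn they are alike. The setting: electronic energy, ωB97M-V/def2-TZVP//B3LYP-D3(BJ)/def2-SVP, the gas phase; a barrier is measured from the minimum at the reactant end of the path. From 13.8 kcal/mol to 21.0 kcal/mol run the middle eight tenths of the card's barriers; the median of all is 18.9 kcal/mol. As an estimate for a member left out, the median of the others has a mean absolute error of 1.7 kcal/mol; for 70% of the members it lies within two kcal/mol. Estimated from the other members alone, this reaction's barrier is 19.0 kcal/mol. The barrier that the calculation finds for this reaction is 18.9 kcal/mol. Of the card's barriers eight in ten fill a range, and this one lies inside it. The estimate missed by 0.1 kcal/mol, too high; that is smaller than the card's mean error of 1.7 kcal/mol. At the saddle point, for N7-C2 the card's middle eight tenths run from 2.42 Å to 2.66 Å, the card's estimate is 2.52 Å, the calculated length 2.56 Å; for O8-C4 the card's middle eight tenths run from 2.02 Å to 2.08 Å, the card's estimate is 2.04 Å, the calculated length 2.05 Å.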